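`C=[C:3](/[C:2](N)=[N:5]/O)[CH:7](C)C`

Both reactants carry the same skeleton. C3 bears a terminal methylene group, the isopropyl carbon C7 and the amidine carbon C2; C2 bears an amino group and is double-bonded to N5. The hydroxy member is `C=[C:3](/[C:2](N)=[N:5]/O)[CH:7](C)C` and the hydrogen member is `[H]/[N:5]=[C:2](\N)[C:3](=C)[CH:7](C)C`. The one thing that varies is the group on N5, a hydroxy group or a hydrogen, and it sits directly on an atom that receives a new bond.

Reading reactant against product gives the bookkeeping. C7-C3 breaks and C7-N5 forms. C2-C3 rises to a double bond, and with the methylene group this makes an allene. C2-N5 drops to a single bond. The products are `C=[C:3]=[C:2](N)[N:5](O)[CH:7](C)C` and `C=[C:3]=[C:2](N)[NH:5][CH:7](C)C`. At the saddle point the reacting atoms C7, C3, C2 and N5 form a ring of four atoms.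

The forecaster pictured a polar transition state, with partial positive charge on the migrating carbon. It reasoned that the balancing negative charge would gather on N5. The forecaster argued that a hydroxy group on that nitrogen would pull density toward oxygen and should stabilise this charge. It thought that a poorer lone pair on nitrogen and repulsion from the oxygen lone pairs would work against this. The forecaster concluded that the stabilising effect would outweigh the rest, so the hydroxy member should have the lower barrier by a small gap.

A word on conventions: energies are given in electronic energy at B3LYP-D3/TZVP in the gas phase, unless something else is named, and a barrier is counted from the reactant as the data set optimised it on its own. The energies are the RGD1 data set's own, at B3LYP-D3/TZVP; the set assigned each saddle point to its reaction with a trained classifier and reports no path followed from any of them at a DFT level; bond orders and charges are ours, at B3LYP-D3(BJ)/def2-SVP on the data set's geometries. On which member comes out where: the blind forecast that the hydroxy member would have the lower barrier holds: the barrier in electronic energy at B3LYP-D3/TZVP in the gas phase (above the reactant as the data set optimised it on its own) for the hydrogen member, 94.9 kcal/mol, is higher than that for the hydroxy member, 92.6 kcal/mol. As for the size of the difference, the blind forecast of 2.0 kcal/mol for the gap by which the hydroxy member would lie below the other, both barriers taken in electronic energy at B3LYP-D3/TZVP in the gas phase (above the reactant as the data set optimised it on its own), came out 0.3 kcal/mol too small, which counts as a hit. From one member to the other, the barrier in electronic energy at B3LYP-D3/TZVP in the gas phase (above the reactant as the data set optimised it on its own) of the hydroxy member lies 2.3 kcal/mol below that of the hydrogen member.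

Now the two saddle points. For what follows, charges are IAO charges and bond orders are Wiberg bond orders in the IAO basis, at B3LYP-D3(BJ)/def2-SVP on the data set's geometries. The varied group stands on N5. The bond to ask about next is C7-N5, set against the breaking bond. At the transition state of the hydroxy member, C7-N5 is less advanced than C7-C3, and at the transition state of the hydrogen member, C7-N5 is less advanced than C7-C3. Regarding position, the transition state is central in both members. In addition, the two members are about the same in the mean share of their change in bond order that the two forming and breaking bonds have made and the synchronicity, all at the transition state.

The charges on the reacting atoms come next, beginning with the substituted nitrogen: the charge on N5 at the transition state of the hydroxy member, -0.17 e, is more positive than that at the transition state of the hydrogen member, -0.48 e. At the migrating carbon, the charge on C7 at the transition state of the hydroxy member, 0.01 e, is more negative than that at the transition state of the hydrogen member, 0.05 e. At the carbon that gives it up, the charge on C3 at the transition state of the hydrogen member, -0.24 e, is more negative than that at the transition state of the hydroxy member, -0.21 e.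

What remains is the product side: the reaction energy in electronic energy at B3LYP-D3/TZVP in the gas phase (between the molecules of the two sides, each as the data set optimised it on its own) for the hydroxy member, 37.0 kcal/mol, is higher than that for the hydrogen member, 28.3 kcal/mol.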